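`O=[C:7]=[C:8](Cl)Cl.CC(C)(C(=O)C(F)(F)F)[C:6]#[CH:9]`

Which bonds between C6, C7, C8 and C9 have to be made, and which broken, in `O=[C:7]=[C:8](Cl)Cl.CC(C)(C(=O)C(F)(F)F)[C:6]#[CH:9]>>CC(C)(C(=O)C(F)(F)F)[C:6]1=[CH:9][C:7](=O)[C:8]1(Cl)Cl`?

The step drawn here, read from left to right, is a [2+2] cycloaddition of a ketene with an alkyne to a cyclobutenone.

What are the two molecules on the left? One is the ketene `O=[C:7]=[C:8](Cl)Cl`, in which C7 is the carbon that bears the oxygen and C8 is the carbon double-bonded to C7. Two chlorine atoms stand on C8. The other is the terminal alkyne `[CH:9]#[C:6]C(C)(C)C(=O)C(F)(F)F`. Its hydrogen stands on C9. On C6 stands a quaternary carbon, which carries two methyl groups and a ketone carbonyl capped by the trifluoromethyl group.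

What stands on the right? One molecule, `CC(C)(C(=O)C(F)(F)F)C1=CC(=O)C1(Cl)Cl`, with a four-membered carbon ring.

Which bonds are new on the product side? Two bonds form, C8-C6 and C7-C9, and each joins an atom of the ketene to an atom of the alkyne.

Which bonds are gone? The drawing has no bond that breaks outright; what is lost is bond order between atoms that stay joined. C8-C7 drops to a single bond. C9-C6, a triple bond in the alkyne, is a double bond in the product.

What has become of the ketene's two carbons? C7 is now a ketone carbon within the ring, and C8 is a saturated carbon.

Both reaction energies are differences between the separate, relaxed molecules of the two sides, product side less reactant side; the geometries, the harmonic frequencies and the energies all come from one level, B3LYP-D3(BJ)/def2-SVP in the gas phase; the class is one in which two molecules become one; 298.15 K, every species an ideal gas at 1 atm; the entropy term means minus the temperature times the entropy of the product side less that of the reactant side, so lost entropy shows as a plus.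

The electronic reaction energy of this step, -60.9 kcal/mol, becomes -43.3 kcal/mol in free energy: the correction amounts to +17.6 kcal/mol.

The entropy term alone comes to +14.9 kcal/mol: the product is one molecule where two moved and turned freely, and that motion is now vibration; beside the entropy term stands +2.7 kcal/mol of zero-point energy and thermal enthalpy.

Taking every class together, over 30,148 computed steps in which two molecules become one, none larger than 28 non-hydrogen atoms, the middle one of the corrections is +18.1 kcal/mol; four in five stay between +16.0 kcal/mol and +19.8 kcal/mol; for a step whose class is not counted, that gives the rule by the count of molecules: electronic reaction energy plus 18.1 kcal/mol, margin 2.1 kcal/mol. The margin is too narrow for some kinds of joining, though, whose correction is only about 15 kcal/mol.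

In this one class 108 steps are counted: median correction +16.4 kcal/mol, four fifths of them between +15.1 kcal/mol and +18.1 kcal/mol; this step lies inside that range.

For a further step of the class: add 16.4 kcal/mol to its electronic reaction energy to obtain the one in free energy; margin 1.7 kcal/mol (how far that range reaches from its median: at least four in five of the counted steps stay within that margin); neither margin says how accurate a reaction energy is at this level: each measures the spread of the correction.

This step by the count of molecules: -42.8 kcal/mol, against -43.3 kcal/mol from the calculation, a gap of 0.5 kcal/mol, inside the count's margin of 2.1 kcal/mol.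

With the class's median instead, -60.9 kcal/mol plus 16.4 kcal/mol makes -44.5 kcal/mol, 1.2 kcal/mol away from the computed -43.3 kcal/mol, inside the class's margin of 1.7 kcal/mol; of the two the rule by the count of molecules lands nearer.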